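`CO[C:8](=[CH2:5])/[CH:4]=[CH:2]/C.[CH2:7]=[CH2:6]`

Bonds to make: C5-C7 forms and C2-C6 forms. That is the whole job on the sigma side. I write down the reaction to keep the labels straight: `CO[C:8](=[CH2:5])/[CH:4]=[CH:2]/C.[CH2:7]=[CH2:6]>>CO[C:8]1=[CH:4][C@@H:2](C)[CH2:6][CH2:7][CH2:5]1`.

Now the rest of the bookkeeping. In the diene `CO[C:8](=[CH2:5])/[CH:4]=[CH:2]/C` the bond C5-C8 drops to a single bond. The bond C4-C2 drops to a single bond as well. Between them, C8-C4 rises to a double bond. In ethene, `[CH2:7]=[CH2:6]`, the bond C7-C6 drops to a single bond. No bond breaks outright. I commit to that count and move on.

Where do the groups sit? The methoxy group is on C8, an inner carbon of the diene. The methyl group is on C2, one of the two ends. The other end, C5, is a plain methylene. Ethene carries nothing. The product `COC1=C[C@@H](C)CCC1` is a six-membered carbocycle with the methoxy group on its double bond.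

What does the saddle point look like? The reacting atoms C5, C8, C4, C2, C6 and C7 form a ring of six atoms there. The geometry of that saddle point, and of the minima on both sides, was optimised at B3LYP-D3(BJ)/def2-SVP in the gas phase. Every other level I look at is a single point on those structures.

Now I need an energy, and a convention before it. Here energies are given in electronic energy at B3LYP-D3(BJ)/def2-SVP in the gas phase, unless something else is named, and a barrier is counted from the separated molecules.

How high is the climb at the geometry's own level? The calculation finds a barrier in electronic energy above the separated molecules at B3LYP-D3(BJ)/def2-SVP in the gas phase that comes to 19.0 kcal/mol. And where does the product lie? The same calculation returns a reaction energy of -46.6 kcal/mol in electronic energy between the separate, relaxed molecules of the two sides at B3LYP-D3(BJ)/def2-SVP in the gas phase.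

What is open now? How far does the barrier differ once the level is changed and the structures are kept? Does the reaction energy differ too? I take the levels one by one.

The level without the dispersion term comes next. It yields a barrier in electronic energy above the separated molecules at B3LYP/6-31G(d)//B3LYP-D3(BJ)/def2-SVP in the gas phase that comes to 25.9 kcal/mol. As a shift, going from B3LYP-D3(BJ)/def2-SVP to B3LYP/6-31G(d)//B3LYP-D3(BJ)/def2-SVP, in electronic energy in the gas phase, raises the barrier, counted from the separated molecules, by 6.9 kcal/mol. For the product side I read a reaction energy of -40.8 kcal/mol in electronic energy between the separate, relaxed molecules of the two sides at B3LYP/6-31G(d)//B3LYP-D3(BJ)/def2-SVP in the gas phase.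

Next, the triple-zeta level. There I get a barrier in electronic energy above the separated molecules at B3LYP-D3(BJ)/def2-TZVP//B3LYP-D3(BJ)/def2-SVP in the gas phase that comes to 22.0 kcal/mol. In terms of the shift, going from B3LYP-D3(BJ)/def2-SVP to B3LYP-D3(BJ)/def2-TZVP//B3LYP-D3(BJ)/def2-SVP, in electronic energy in the gas phase, raises the barrier, counted from the separated molecules, by 3.0 kcal/mol. The product side has a reaction energy of -39.2 kcal/mol in electronic energy between the separate, relaxed molecules of the two sides at B3LYP-D3(BJ)/def2-TZVP//B3LYP-D3(BJ)/def2-SVP in the gas phase.

One level is left. Its single points put the product side at a reaction energy of -56.6 kcal/mol in electronic energy between the separate, relaxed molecules of the two sides at PBE0-D3(BJ)/def2-SVP//B3LYP-D3(BJ)/def2-SVP in the gas phase. For the climb they give a barrier in electronic energy above the separated molecules at PBE0-D3(BJ)/def2-SVP//B3LYP-D3(BJ)/def2-SVP in the gas phase that comes to 17.0 kcal/mol. As for its shift, going from B3LYP-D3(BJ)/def2-SVP to PBE0-D3(BJ)/def2-SVP//B3LYP-D3(BJ)/def2-SVP, in electronic energy in the gas phase, lowers the barrier, counted from the separated molecules, by 1.9 kcal/mol.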